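`[CH2:2]=[N+:8]=[N-:7].c1coc([C:3]#[CH:4])n1`

The one thing altered between these two reactions is the group on C3: an oxazol-2-yl ring in one member, a 1,3-dioxolan-2-yl ring in the other. The oxazol-2-yl member is drawn as `[CH2:2]=[N+:8]=[N-:7].c1coc([C:3]#[CH:4])n1>>c1coc([C:3]2=[CH:4][N:7]=[N:8][CH2:2]2)n1`, and the 1,3-dioxolan-2-yl member as `[CH2:2]=[N+:8]=[N-:7].C1COC([C:3]#[CH:4])O1>>C1COC([C:3]2=[CH:4][N:7]=[N:8][CH2:2]2)O1`. The partner `[CH2:2]=[N+:8]=[N-:7]` is common to both. In each member C2 joins C3 and N7 joins C4, closing a five-membered ring in the product. The group therefore stands directly on an atom that gains a bond, and C4, the other carbon of the triple bond, stands next to that atom.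

What has to be known? Does the group on C3 alter the barrier at all? If it does, does anything differ at C2-C3, at N7-C4, or elsewhere among the reacting atoms? And where does each reaction end? The drawings settle none of this.

Energies need a convention, and here it is this: unless the sentence names something else, read every energy as electronic energy at ωB97M-V/def2-TZVP on geometries from B3LYP-D3(BJ)/def2-SVP in the gas phase and every barrier as measured from the complex of the two partners. On the barrier itself, going from the oxazol-2-yl member to the 1,3-dioxolan-2-yl member raises the barrier in electronic energy above the complex of the two partners at ωB97M-V/def2-TZVP//B3LYP-D3(BJ)/def2-SVP in the gas phase by 2.9 kcal/mol, from 15.0 kcal/mol to 17.9 kcal/mol.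

A barrier alone leaves the transition states unseen. How far has each bond travelled at the saddle point, and where does the charge sit? In reading those, bond orders are Wiberg bond orders in the IAO basis and charges are IAO charges, at B3LYP-D3(BJ)/def2-SVP. Where along the path does each saddle point lie? In the calculation, the transition state is early in both members.

The bond to examine is C2-C3, which forms on the carbon bearing the group. N7-C4 comes next, on the neighbouring carbon, and then the charges on the atoms of these bonds. Does any of this differ with the group? The two members are about the same in the share of its change in bond order that C2-C3 has made, the share of its change in bond order that N7-C4 has made, the charge on C2, the charge on N7 and the charge on C3, all at the transition state.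

One atom of the forming bonds remains: C4, joined to C3. What charge does it carry in each member? The charge on C4 at the transition state of the oxazol-2-yl member, -0.22 e, is more positive than that at the transition state of the 1,3-dioxolan-2-yl member, -0.25 e.

Now the end of the path. In both drawn products C3 and C4 are joined by a double bond, N8 and N7 by another, and C2 is a methylene carbon between C3 and N8. As to the energy of the whole step, the reaction energy in electronic energy between the minima at the two ends of the path at ωB97M-V/def2-TZVP//B3LYP-D3(BJ)/def2-SVP in the gas phase for the oxazol-2-yl member, -57.8 kcal/mol, is lower than that for the 1,3-dioxolan-2-yl member, -55.5 kcal/mol.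

One doubt remains: does the size of the effect hang on the method? The calculation also yields a barrier for the oxazol-2-yl member of 14.2 kcal/mol in electronic energy above the complex of the two partners at B3LYP-D3(BJ)/def2-SVP in the gas phase. Beside it stands a barrier for the 1,3-dioxolan-2-yl member of 16.7 kcal/mol in electronic energy above the complex of the two partners at B3LYP-D3(BJ)/def2-SVP in the gas phase.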